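Take the drawing of `C[C@H:5]1[CH2:2][C:1](=O)[O:6]1` and read off what sits on the reacting atoms. C5 carries a methyl group and a hydrogen. C2 is a methylene that joins C5 to C1, C1 carries the carbonyl oxygen, and O6 links C1 back to C5. The drawn molecule is a four-membered ring.

What has to happen to reach the products? C5 with its methyl group and O6 end up in `C[CH:5]=[O:6]`, while C1, its carbonyl oxygen and C2 end up in `[CH2:2]=[C:1]=O`. C2-C5 breaks and O6-C1 breaks. C5-O6 rises to a double bond, and C2-C1 rises to a double bond.

Which ring bond would you bet on to go first? The forecaster reasoned that stretching C2-C5 would turn C2 into an enolate-like end conjugated with the carbonyl at C1. It reasoned that C5 would become an oxocarbenium-like centre helped by the lone pair of O6 and by the methyl group. Breaking O6-C1 first would give an acylium-type fragment tied to an alkoxide, and the forecaster judged that arrangement to have no comparable help. C2-C5 should therefore break before O6-C1, with the carbon-oxygen bond unzipping only once the ring had largely opened. The forecaster reasoned that losing two strong sigma bonds would leave the reaction substantially endothermic, so the transition state should lie late. The forecaster reasoned that no six-electron cyclic array would be available to ease the barrier. The path should then run in two stages: carbon-carbon stretching and charge build-up, then release of the carbon-oxygen bond.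

Now walk the path as the calculation traces it. Barriers are counted from the minimum at the reactant end of the path; unless something else is named they are given in electronic energy, in the gas phase, at B3LYP-D3(BJ)/def2-SVP. Bond orders are Wiberg bond orders in the IAO basis. Take the two ring bonds that must go, and watch their lengths and bond orders. 2% into the stretch of the path in which the bonds change, the electronic energy at B3LYP-D3(BJ)/def2-SVP in the gas phase stands at 15.0 kcal/mol above the minimum at the reactant end of the path; C2-C5 is 1.63 Å long (bond order 0.95), O6-C1 is 1.39 Å long (0.98).

How high is the top of the climb? The calculation gives a 52.9 kcal/mol barrier in electronic energy above the minimum at the reactant end of the path at B3LYP-D3(BJ)/def2-SVP in the gas phase. Beside it stands a 56.8 kcal/mol barrier in electronic energy above the minimum at the reactant end of the path at ωB97M-V/def2-TZVP//B3LYP-D3(BJ)/def2-SVP in the gas phase. The blind forecast of 62.0 kcal/mol for the barrier in electronic energy above the minimum at the reactant end of the path at B3LYP-D3(BJ)/def2-SVP in the gas phase came out 9.1 kcal/mol too high.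

Where along the path does that top lie? The transition state comes at 58% of the stretch of the path in which the bonds change. The blind forecast that the transition state would be late does not hold: judged by how far the bond changes have come, the transition state is central.

Do the two ring bonds change together or one after the other? Compare where each one passes the middle of its change. C2-C5 reaches half of its change at 49% of the stretch of the path in which the bonds change, and O6-C1 reaches half of its change at 57% of that stretch. For the sequence, the blind forecast that C2-C5 would change before O6-C1 along the path has the numbers leaning in its favour: they put C2-C5 ahead, though not by enough on every measure for a firm call.

And what shape does the whole path take? The forecast that the path would run in two stages does not hold: the path has a single stage.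

Now walk on to the product side of the saddle point and look at those two bonds again. 98% into the stretch of the path in which the bonds change, the electronic energy at B3LYP-D3(BJ)/def2-SVP in the gas phase stands at 39.2 kcal/mol above the minimum at the reactant end of the path; C2-C5 is 2.67 Å long (bond order 0.04), O6-C1 is 2.19 Å long (0.10).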